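The forecaster had the drawn structures, the four bonds that change, and the method to be used. It had no geometry and no energy. The starting material is `CCC(O)CC(O)C(N)=O`, an open-chain primary amide with two hydroxyl groups. With labels it reads `C[CH2:3][CH:6](O)CC(O)C(=O)[NH2:2]`. C6 is the carbinol carbon that carries the ethyl group through C3, and N2 is the amide nitrogen with its hydrogen H2. The products are ethane, `C[CH3:3]`, and the hydroxy lactam `O=C1[NH:2][C@H:6](O)C[C@H]1O`, whose ring has five members. To get there C6-C3 breaks, N2-H2 breaks, C6-N2 forms and C3-H2 forms, all in one step. The four reacting atoms make a ring of four at the transition state.

The forecaster reasoned that two of these bonds are strong and that nothing in the molecule helps to break them. It expected the departing ethyl carbon to carry carbanion-like charge with nothing nearby to spread it. In the forecaster's view the amide nitrogen would be a poor nucleophile, since its lone pair should be tied up with the carbonyl group. The hydroxyl group on C6 and the comfortable new ring were thought to give some help, but the forecaster judged that help small against the cost of cutting an unactivated carbon-carbon bond through a four-membered arrangement. From this it expected a very high barrier. On geometry, the forecaster argued that the ethyl group would have to be largely detached before it could take up the hydrogen, so the carbon-carbon bond should be strongly stretched. The hydrogen was pictured roughly midway between nitrogen and carbon, and the new bond to carbon should then be still long. The forecaster assumed that the ring closure would also be substantially developed, and it concluded that the transition state should be late.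

Now to the calculation, beginning with the geometry of the saddle point. The carbon-carbon bond starts with a C6-C3 distance of 1.54 Å at the reactant end of the path, and the optimised saddle point has a C6-C3 distance of 2.36 Å at the transition state. On that stretch, the forecast of 2.25 Å for C6-C3 is 0.11 Å shorter than the calculated value and counts as a hit. The hydrogen is next. The bond it leaves shows an N2-H2 distance of 1.01 Å at the reactant end of the path and an N2-H2 distance of 1.65 Å at the transition state. Toward the ethyl carbon the structure has a C3-H2 distance of 1.22 Å, against a C3-H2 distance of 1.10 Å at the product end of the path. The blind forecast of 1.50 Å for C3-H2 at the transition state is 0.28 Å longer than the calculated value. The ring-closing contact remains: the saddle point has a C6-N2 distance of 2.77 Å, and the finished lactam has a C6-N2 distance of 1.45 Å at the product end of the path.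

How far has each bond come? A word on terms: by bond order is meant the Wiberg bond order in the IAO basis, by charge the IAO charge, at B3LYP-D3(BJ)/def2-SVP. For the two breaking bonds, C6-C3 stands at 75% of its change in bond order at the transition state, and N2-H2 stands at 76% of its change in bond order. For the two forming bonds, C3-H2 stands at 65% of its change in bond order, while C6-N2 stands at 7% of its change in bond order. The ring closure is thus less developed than the forecaster assumed. Over the whole set, on average the four forming and breaking bonds stand at 56% of their change in bond order. As to where on the path the saddle point lies, the blind forecast that the transition state would be late does not hold: this is a central transition state.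

The energy comes at the end, with its convention: energies are given in electronic energy at ωB97M-V/def2-TZVP//B3LYP-D3(BJ)/def2-SVP in the gas phase, unless something else is named, and a barrier is counted from the minimum at the reactant end of the path. Between the two ends the computed path has a reaction energy of 2.0 kcal/mol in electronic energy between the minima at the two ends of the path at ωB97M-V/def2-TZVP//B3LYP-D3(BJ)/def2-SVP in the gas phase. The climb to the saddle point comes out as a barrier in electronic energy above the minimum at the reactant end of the path at ωB97M-V/def2-TZVP//B3LYP-D3(BJ)/def2-SVP in the gas phase that comes to 89.0 kcal/mol. For the height of that climb, the blind forecast of 95.0 kcal/mol for the barrier in electronic energy above the minimum at the reactant end of the path at ωB97M-V/def2-TZVP//B3LYP-D3(BJ)/def2-SVP in the gas phase lies 6.0 kcal/mol over the calculated value.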